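`CC(C)[S@:2](=[O:7])[S:9][CH2:1]c1cc(F)cc(F)c1`

Notes to self on this one. The ring: five atoms, H1, C1, S9, S2 and O7, and every bond that changes lies on it. The step as drawn: `CC(C)[S@:2](=[O:7])[S:9][CH2:1]c1cc(F)cc(F)c1>>CC(C)[S:2][OH:7].Fc1cc(F)cc([CH:1]=[S:9])c1`. As drawn, from left to right, this step is a syn elimination of a thiosulfinate over five centres, giving a thiocarbonyl compound and a sulfenic acid.

Reading the drawing: H1-O7 forms, H1-C1 breaks and S9-S2 breaks. C1-S9 rises to a double bond, and S2-O7 drops to a single bond. C1 carries the aryl ring with its two fluorines, and S2 carries the isopropyl group. H1 has to cross from C1 to O7 while the sulfur-sulfur link opens on the far side of the ring.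

Open points to work through: how stretched are the three reacting bonds at the saddle point, does the hydrogen transfer run as one motion, where does the charge on the sulfur-oxygen pair go, and how high is the climb?

Geometry comes next. The optimised saddle point has lengths of 1.22 Å for H1-O7 and 1.38 Å for H1-C1 and 2.54 Å for S9-S2 at the transition state. Back at the start, the structure has an H1-C1 distance of 1.10 Å at the reactant end of the path and an S9-S2 distance of 2.25 Å. The other end of the path has an H1-O7 distance of 0.98 Å at the product end of the path.

Now for how far each bond has come, and a note on terms: the charges are IAO charges and the bond orders are of Wiberg's kind, in the IAO basis. On the hydrogen, H1-O7 stands at 54% of its change in bond order at the transition state, and H1-C1 stands at 56% of its change in bond order. On the sulfur side of the ring, S9-S2 stands at 46% of its change in bond order. H1-C1 and H1-O7 are about equally far along at the transition state, and along the path H1-C1 and H1-O7 change together. The three forming and breaking bonds have made 52% of their change in bond order on average at the transition state. This is a central transition state, and along the path the bonds change in one stage. The remaining two ring bonds appear at the saddle point as C1-S9 with a bond order of 1.31 at the transition state and S2-O7 with a bond order of 1.10.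

What happens to the charge on the S2-O7 pair? The reactant has 0.92 e on S2 at the reactant end of the path and -0.80 e on O7, and the saddle point has 0.68 e on S2 at the transition state and -0.64 e on O7.

Now the height of the climb. Convention for the energies: the setting, unless another is named: free energy (low modes after Grimme, 1 atm), B3LYP-D3(BJ)/def2-SVP, the gas phase, with a barrier measured from the minimum at the reactant end of the path. In the calculation, one set of structures, the saddle point and the minima on both sides as optimised at B3LYP-D3(BJ)/def2-SVP, gives a barrier in free energy (low modes after Grimme, 1 atm) above the minimum at the reactant end of the path in the gas phase of 11.1 kcal/mol at B3LYP-D3(BJ)/def2-SVP, 15.8 kcal/mol at M06-2X/6-31G(d), 14.2 kcal/mol at ωB97X-D/def2-SVP and 21.1 kcal/mol at ωB97X-D/def2-TZVP. And where does the step end? The calculation gives a reaction energy of 3.9 kcal/mol at B3LYP-D3(BJ)/def2-SVP in the gas phase, in free energy (low modes after Grimme, 1 atm), between the minima at the two ends of the path. The def2-SVP basis is too small for the bonds of oxidised sulfur. This step's reaction energy is better taken from ωB97M-V/def2-TZVP, which on the same geometries gives +14.1 kcal/mol in free energy.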